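`[CH:1]#[N+:2][CH2-:3].CC(=O)O[CH:7]=[CH2:9]`

Two bonds have to be made here, C1-C7 and C3-C9, and the drawing marks none to break. Let us put the whole step on the board: `[CH:1]#[N+:2][CH2-:3].CC(=O)O[CH:7]=[CH2:9]>>CC(=O)O[C@@H:7]1[CH:1]=[N:2][CH2:3][CH2:9]1`. As drawn, from left to right, this step is a 1,3-dipolar cycloaddition of a nitrile ylide to an alkene.

We start with the left-hand partner, `[CH:1]#[N+:2][CH2-:3]`. C1 carries one hydrogen and is triply bonded to N2, N2 bears the formal positive charge, and C3 is a methylene end with the formal negative charge. So this partner is a chain of three heavy atoms with a carbon at each end, and each of those carbons has a new bond to make. The right-hand partner is `CC(=O)O[CH:7]=[CH2:9]`. C7 carries one hydrogen and the oxygen of the ester group, and C9 is the methylene end of the alkene. On this side C7-C9 drops to a single bond.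

Across the arrow we write `CC(=O)O[C@@H:7]1[CH:1]=[N:2][CH2:3][CH2:9]1`. This molecule holds a five-membered ring. Going round it we read C7, C1, N2, C3, C9 and back to C7. C1 is now doubly bonded to N2, and the ester group stays on C7 in the drawing.

Two conventions go on the board now. Throughout, energies are given in electronic energy at B3LYP-D3(BJ)/def2-SVP in the gas phase and a barrier is counted from the complex of the two partners, unless something else is named. For the bonds, the charges are IAO charges and the bond orders are of Wiberg's kind, in the IAO basis.

Our eyes go to C1 and C7, and to C3 and C9. 25% of the way along the stretch of the path in which the bonds change, the electronic energy at B3LYP-D3(BJ)/def2-SVP in the gas phase lies 9.5 kcal/mol above the complex of the two partners; C1-C7 measures 2.52 Å (bond order 0.15), C3-C9 measures 2.58 Å (0.15).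

Where does the transition state lie? The transition state comes at 36% of the stretch of the path in which the bonds change. And how far have C1-C7 and C3-C9 come at that point? The two forming bonds have made 26% of their change in bond order at the transition state, on average: by that measure (under 40% early, over 60% late) it is early; where it lies on the way, in per cent of the stretch, is another measure. How high is that saddle point? The climb to it comes out as a 10.7 kcal/mol barrier at B3LYP-D3(BJ)/def2-SVP in the gas phase, in electronic energy, above the complex of the two partners. Beside that stands an 11.8 kcal/mol barrier at ωB97M-V/def2-TZVP//B3LYP-D3(BJ)/def2-SVP in the gas phase, in electronic energy, above the complex of the two partners.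

Do C1-C7 and C3-C9 change together or one after the other? Along the path C3-C9 and C1-C7 change together. The path has a single stage. Bond by bond, C1-C7 reaches half of its change at 54% of the stretch of the path in which the bonds change, and C3-C9 reaches half of its change at 52% of that stretch.

We turn to C1-C7 and C3-C9 once more. 98% of the way along the stretch of the path in which the bonds change, the electronic energy at B3LYP-D3(BJ)/def2-SVP in the gas phase lies 51.1 kcal/mol below the complex of the two partners; C1-C7 measures 1.69 Å (bond order 0.91), C3-C9 measures 1.71 Å (0.95). At 98% of that stretch the path is not yet at its end: the energy there lies 12.2 kcal/mol above the minimum at the product end of the path. The calculation gives a -63.3 kcal/mol reaction energy at B3LYP-D3(BJ)/def2-SVP in the gas phase, in electronic energy, between the minima at the two ends of the path. On the same geometries the more reliable ωB97M-V/def2-TZVP gives this step a reaction energy of -71.3 kcal/mol.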